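I start with what the two paths share. Both begin from the same two molecules, `Br[C:1]#[N+:7][O-:6]` and `CO[C:3](C)=[CH2:8]`. In the first molecule, C1 carries the bromine and is triply bonded to N7. N7 carries O6. The drawing puts a positive charge on N7 and a negative charge on O6. In the second molecule, C3 carries a methoxy group and a methyl group, and a double bond joins C3 to the methylene end C8. I now have two ends on each side: C1 and O6 on one molecule, C3 and C8 on the other. Two bonds form on each path, each joining one end to one end. A ring of five atoms closes in both products. C3-C8 drops to a single bond on either path. In each product a double bond joins C1 and N7, and the bromine stays on C1.

Now the fork. It comes down to which end meets which. One way is the substituted carbon at carbon path, `Br[C:1]#[N+:7][O-:6].CO[C:3](C)=[CH2:8]>>CO[C@@:3]1(C)[C:1](Br)=[N:7][O:6][CH2:8]1`. Here C1-C3 forms and O6-C8 forms. I read the product as `CO[C@:3]1(C)[CH2:8][O:6][N:7]=[C:1]1Br`. Walking round its ring, I go from C3 to C1, on to N7 and O6, then to C8 and back to C3. The methylene carbon C8 sits between O6 and C3.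

The other way is the substituted carbon at oxygen path, `Br[C:1]#[N+:7][O-:6].CO[C:3](C)=[CH2:8]>>CO[C@:3]1(C)[O:6][N:7]=[C:1](Br)[CH2:8]1`. Here C1-C8 forms and O6-C3 forms. I read the product as `CO[C@@:3]1(C)[CH2:8][C:1](Br)=[N:7][O:6]1`. Now the walk goes from C3 to O6, on to N7 and C1, then to C8 and back to C3. C3 ends up bonded to two oxygens, O6 and the oxygen of the methoxy group.

Same atoms, swapped partners. I write down what is open. How far has each new bond come at each transition state? How even is that progress? What barrier does each path have? What reaction energy does each product bring?

I take the carbon path up to its transition state, where the reacting atoms form a ring of five atoms. I fix my measure of bond change now: bond orders are Wiberg bond orders in the IAO basis, at B3LYP-D3(BJ)/def2-SVP. C1-C3 stands at 28% of its change in bond order at the transition state of the substituted carbon at carbon path, and O6-C8 stands at 26% of its change in bond order.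

I ask the same of the oxygen path, which also has a ring of five atoms at its transition state. C1-C8 stands at 25% of its change in bond order at the transition state of the substituted carbon at oxygen path, and O6-C3 stands at 12% of its change in bond order.

Next I need the energies, and I set the ground for them. Here the level is ωB97M-V/def2-TZVP//B3LYP-D3(BJ)/def2-SVP in the gas phase, energies are told in electronic energy and a barrier is measured from the separated molecules, save where something else is named. Both barriers start from the same pair of separated molecules. I set the two paths side by side: from the substituted carbon at oxygen path to the substituted carbon at carbon path the barrier in electronic energy above the separated molecules at ωB97M-V/def2-TZVP//B3LYP-D3(BJ)/def2-SVP in the gas phase goes up by 4.2 kcal/mol, from 11.9 kcal/mol to 16.1 kcal/mol. That gives me the verdict: the substituted carbon at oxygen path is favoured over the substituted carbon at carbon path, of the paths computed.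

What sets the two transition states apart? I begin with the position along the path. The transition state is early in both paths. How much bond change stands at each one? The mean share of their change in bond order that the two forming bonds have made at the transition state of the substituted carbon at oxygen path, 18%, is smaller than that at the transition state of the substituted carbon at carbon path, 27%.

How even is the making of the two bonds? The synchronicity at the transition state of the substituted carbon at carbon path, 0.96, is larger than that at the transition state of the substituted carbon at oxygen path, 0.64.

Now the two products, the same ring atoms joined in the two ways I walked through. The reaction energy in electronic energy between the separate, relaxed molecules of the two sides at ωB97M-V/def2-TZVP//B3LYP-D3(BJ)/def2-SVP in the gas phase on the substituted carbon at carbon path, -51.6 kcal/mol, is higher than that on the substituted carbon at oxygen path, -60.9 kcal/mol.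

How far does the gap between the barriers hang on the method? The barrier in electronic energy above the separated molecules at B3LYP-D3(BJ)/def2-SVP in the gas phase on the substituted carbon at oxygen path, 5.8 kcal/mol, is lower than that on the substituted carbon at carbon path, 10.5 kcal/mol.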